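The cyano member: `C[C:3]([CH3:1])=[CH:10][CH-:6][N+:4]#[C:7]C#N>>C[C:3](=[CH2:1])/[CH:10]=[CH:6]\[N:4]=[CH:7]\C#N`.

The 2-fluorophenyl member: `C[C:3]([CH3:1])=[CH:10][CH-:6][N+:4]#[C:7]c1ccccc1F>>C[C:3](=[CH2:1])/[CH:10]=[CH:6]\[N:4]=[CH:7]\c1ccccc1F`.

The two reactions drawn here belong to one class: read from left to right, each is a [1,6] shift of hydrogen from a methyl group, cis to the dipole on the far carbon of the vinyl group, to the nitrile carbon of a C-vinyl nitrile ylide, giving a 2-azatriene.

One group differs between the two structures, the group on C7: a cyano group in the cyano member, a 2-fluorophenyl group in the 2-fluorophenyl member, with the fluorine on the ring carbon next to the one bonded to C7. Now the common frame. In each reactant, C6 carries one hydrogen and the formal negative charge, and N4 carries the formal positive charge and is triple-bonded to C7. C6 is also bonded to C10, and C10 is double-bonded to C3, which holds two methyl groups. C1 is the carbon of one of these methyl groups. In both reactions, one bond forms, H1-C7, and one breaks, H1-C1. The changed group therefore sits directly on an atom that gains a bond. Along the chain, C1-C3 rises to a double bond, C3-C10 drops to a single bond, and C10-C6 rises to a double bond. N4 and C7 end up joined by a double bond. The products are `[CH2:1]=[C:3](C)/[CH:10]=[CH:6]\[N:4]=[CH:7]\C#N` for the cyano member and `[CH2:1]=[C:3](C)/[CH:10]=[CH:6]\[N:4]=[CH:7]\c1ccccc1F` for the 2-fluorophenyl member, and in each of them C7 holds the former H1 and the group it started with.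

For either member a barrier is the height above the reactant at its lowest located minimum; every barrier below is computed at B3LYP-D3(BJ)/def2-SVP in the gas phase; each structure is optimised at B3LYP-D3(BJ)/def2-SVP, and the harmonic frequencies are computed on it at the same level; at 1.0 kcal/mol or less a gap counts as too close to call; 298.15 K and 1 atm, ideal gas, are the conditions of the free energies.

In electronic energy the barrier is 13.5 kcal/mol for the cyano member and 12.3 kcal/mol for the 2-fluorophenyl member; between the two lies a gap of 1.2 kcal/mol, the 2-fluorophenyl member being the lower.

In free energy the calculation gives 12.3 kcal/mol for the cyano member and 11.9 kcal/mol for the 2-fluorophenyl member; at 0.4 kcal/mol apart the two are too close to call.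

Between electronic energy and free energy the two barriers move by -1.2 kcal/mol (the cyano member) and -0.4 kcal/mol (the 2-fluorophenyl member); the 2-fluorophenyl member's barrier less the cyano member's makes a gap of -1.2 kcal/mol before the change and of -0.4 kcal/mol after, a move of 0.8 kcal/mol.

With 123 pairs of 113 reactions of this class counted, a gap moves by 0.3 kcal/mol in the median where a barrier moves by 0.7 kcal/mol (sizes alone), and by 0.8 kcal/mol or less in eight pairs of ten; the order that is called in electronic energy, in 40 pairs, stands in free energy in 30, is turned round in none and is too close to call in 10; the class's count takes in this pair too.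

For a further pair of this class, take the gap in electronic energy as the estimate of the gap in free energy, usually to within 0.8 kcal/mol; a barrier by itself moves by 0.7 kcal/mol in the median, at least twice as far as a gap (0.3 kcal/mol); these numbers are on the change of the kind of energy alone, not on how true the harmonic treatment is.

This pair's gap moves by 0.8 kcal/mol, within the allowance of 0.8 kcal/mol; the order of the two is called in electronic energy and too close to call in free energy.

How often such an estimate holds was counted on some computed cases of the class; for further cases it may hold less often.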